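Look at what the drawing hands you, `C[B:7](C)[C@H:5]1[CH:1]=[CH:2][CH:9]=[C:6]1c1cccc(F)c1>>C[B:7](C)[C@@:6]1(c2cccc(F)c2)[CH:5]=[CH:1][CH:2]=[CH:9]1`: on C5 stands a boron, B7, carrying two methyl groups, and on the neighbouring ring carbon C6 stands a phenyl ring with a fluorine in the meta position.

As drawn, from left to right, this step is a [1,5]-sigmatropic shift of a boryl group around a cyclopentadiene ring.

What is the reactant, then? It is a neutral cyclopentadiene with five ring carbons. Read the ring from C5: C1, C2, C9, C6, and round to C5 again. C5 is the one saturated ring carbon, and it bears a hydrogen and B7 beside its two ring neighbours. The drawn double bonds are C2-C1 and C6-C9, with C9-C2 as the single bond that joins them. C1, C2 and C9 each carry one hydrogen, while C6 carries the fluorophenyl ring and no hydrogen. And the boron? It has three bonds, all of them to carbon: two to the methyl groups and one to C5.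

Which bonds change? On the boron there are two: B7-C6 forms, and B7-C5 breaks. In the ring there are four. C5-C1 rises to a double bond, and C9-C2 rises to a double bond. C6-C9 drops to a single bond, and C2-C1 drops to a single bond. The methyl groups on B7 and the bonds of the fluorophenyl ring stay as drawn, and the hydrogen on C5 stays on C5.

What is new in the product, `C[B:7](C)[C:6]1(c2cccc(F)c2)[CH:5]=[CH:1][CH:2]=[CH:9]1`? Its saturated ring carbon is C6, which bears both B7 and the fluorophenyl ring.

B3LYP-D3(BJ)/def2-SVP for energies, geometries and harmonic frequencies alike, an ideal gas at 298.15 K and 1 atm; in this class one molecule passes through the saddle point, and barriers count from the reactant at its lowest located minimum.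

The Gibbs free energy of activation is the electronic barrier plus the changes in zero-point energy and thermal enthalpy, plus the entropy term, which is minus the temperature times the change in entropy.

In electronic energy 9.7 kcal/mol, in free energy 10.7 kcal/mol: this reaction's correction comes to +1.0 kcal/mol.

One molecule keeps its translation and nearly all its rotation: the entropy term alone comes to +1.7 kcal/mol.

46 reactions counted for the class: a median correction of +0.8 kcal/mol, four in five between +0.3 kcal/mol and +1.2 kcal/mol; here it lies inside that range.

For a further reaction of the class: its electronic barrier plus 0.8 kcal/mol, margin 0.5 kcal/mol: enough in at least four of five counted reactions.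

Here: 9.7 kcal/mol plus 0.8 kcal/mol makes 10.5 kcal/mol, against 10.7 kcal/mol computed: 0.2 kcal/mol apart, inside the margin.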